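Here is the problem for the board this morning: `C[C:6](=[O:4])[C:5](C)(C)[CH:3]=O>>C[C:6]([O:4][CH:3]=O)=[C:5](C)C`. How high is the barrier of this step, and what is its reaction energy? For the convention, the level is B3LYP-D3/TZVP in the gas phase and the energies are given in electronic energy, unless something else is named; a barrier is counted from the reactant as the data set optimised it on its own. The energies are the RGD1 data set's own, at B3LYP-D3/TZVP; the set assigned the saddle point to this reaction with a trained classifier and reports no path followed from it at a DFT level; bond orders and charges are ours, at B3LYP-D3(BJ)/def2-SVP on the data set's geometries.

We begin with what is drawn. The reactant `C[C:6](=[O:4])[C:5](C)(C)[CH:3]=O` has a ketone carbon, C6, with its oxygen O4. Next to C6 stands the quaternary carbon C5, which bears two methyl groups and the formyl carbon C3. In the product `C[C:5](C)=[C:6](C)[O:4][CH:3]=O` the formyl group hangs on O4, and C5 and C6 share a double bond. So the formyl group changes its partner from carbon to oxygen. We read off four changes. C3-O4 forms. C5-C3 breaks. C5-C6 rises to a double bond. C6-O4 drops to a single bond. The atoms C3, O4, C6 and C5 make a ring of four at the saddle point.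

That leaves us several questions. How close is C3 to each of its two partners at the saddle point? How do the two bonds to C3 compare there? What has become of the carbonyl group and of its neighbour bond? And what does a ring of four cost?

On the distances, the calculation gives 1.86 Å for C3-O4 and 2.15 Å for C5-C3 at the transition state.

To compare the bonds we need a yardstick: the bond orders are of Wiberg's kind, in the IAO basis and the charges are IAO charges, at B3LYP-D3(BJ)/def2-SVP on the data set's geometries. With it the calculation gives a C3-O4 bond order of 0.40 at the transition state and a C5-C3 bond order of 0.30. On how much of its change each has made: C3-O4 has made 36% of its change in bond order, and C5-C3 has made 69% of its change in bond order. We can write on the board that at the transition state, C3-O4 is less advanced than C5-C3. For the pair, the two forming and breaking bonds have made 52% of their change in bond order on average at the transition state, and the transition state is central. As a measure of how evenly the changes go, the calculation gives a synchronicity of 0.68 at the transition state.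

Now the backbone of the ring. The calculation finds a C5-C6 bond order of 1.31 at the transition state and a C6-O4 bond order of 1.21.

Where does the charge sit while C3 hangs between its two partners? The calculation gives C3 with a charge of 0.33 e, C5 with a charge of -0.04 e and O4 with a charge of -0.50 e.

Now the height. For this four-membered saddle point the calculation gives a 49.9 kcal/mol barrier in electronic energy at B3LYP-D3/TZVP in the gas phase (above the reactant as the data set optimised it on its own).

How do the two sides stand to each other? One carbonyl group and one carbon-carbon single bond are traded for an ester linkage and an alkene, and a drawing does not weigh that trade for us. The calculation gives a reaction energy of 1.4 kcal/mol in electronic energy at B3LYP-D3/TZVP in the gas phase (between the molecules of the two sides, each as the data set optimised it on its own).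

And the way back, from the enol formate to the keto aldehyde? There the calculation gives a reverse barrier of 48.6 kcal/mol in electronic energy at B3LYP-D3/TZVP in the gas phase (above the product as the data set optimised it on its own).

Answer: a barrier of 49.9 kcal/mol in electronic energy at B3LYP-D3/TZVP in the gas phase (above the reactant as the data set optimised it on its own); a reaction energy of 1.4 kcal/mol in electronic energy at B3LYP-D3/TZVP in the gas phase (between the molecules of the two sides, each as the data set optimised it on its own).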